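`O=[C:8]1[CH2:2][CH:5]=[C:1](Cl)[C@H:9](c2ccccc2)[O:4]1`

Chlorine sits on C1 and the phenyl group on C9, and these two carbons are neighbours in the ring. C9 carries one hydrogen and is bonded to the ring oxygen O4. O4 is part of the ester group at the carbonyl carbon C8. C8 is joined to the methylene carbon C2, and C2 to C5, a carbon with one hydrogen that is double-bonded to C1. The ring of the drawn molecule has six atoms. The step is written as `O=[C:8]1[CH2:2][CH:5]=[C:1](Cl)[C@H:9](c2ccccc2)[O:4]1>>O=[C:8]=[O:4].Cl/[C:1]([CH:5]=[CH2:2])=[CH:9]/c1ccccc1`. The step drawn here, read from left to right, is a retro-hetero-Diels-Alder loss of carbon dioxide from a 3,6-dihydro-2-pyranone to a diene. C2-C8 breaks and C9-O4 breaks. C2-C5 rises to a double bond, C1-C9 rises to a double bond, O4-C8 gains double-bond character, and C5-C1 drops to a single bond. The open chain that remains keeps chlorine on C1 and phenyl on C9, with C2 as its methylene end.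

The saddle point and the minima on both sides were optimised at B3LYP-D3(BJ)/def2-SVP, and each other level named below is a single point on those structures. How high is the barrier to this change, and by how much does the number differ from level to level? What follows is electronic energy at B3LYP-D3(BJ)/def2-SVP in the gas phase wherever nothing else is named, with each barrier counted from the reactant at its lowest located minimum.

Among the single points, set against B3LYP-D3(BJ)/def2-SVP, B3LYP/6-31G(d)//B3LYP-D3(BJ)/def2-SVP lowers the barrier, counted from the reactant at its lowest located minimum, by 1.8 kcal/mol, both in electronic energy in the gas phase. With the next level, set against B3LYP-D3(BJ)/def2-SVP, B3LYP/def2-SVP//B3LYP-D3(BJ)/def2-SVP moves the barrier, counted from the reactant at its lowest located minimum, by 0.4 kcal/mol, which counts as about the same, both in electronic energy in the gas phase. Two levels remain. With one of them, set against B3LYP-D3(BJ)/def2-SVP, M06-2X/def2-TZVP//B3LYP-D3(BJ)/def2-SVP raises the barrier, counted from the reactant at its lowest located minimum, by 8.3 kcal/mol, both in electronic energy in the gas phase. With the other, set against B3LYP-D3(BJ)/def2-SVP, ωB97X-D/def2-SVP//B3LYP-D3(BJ)/def2-SVP raises the barrier, counted from the reactant at its lowest located minimum, by 8.9 kcal/mol, both in electronic energy in the gas phase.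

What are the barriers themselves, taken in that order of levels? In the calculation, keeping the structures of the saddle point and of the minima on both sides as B3LYP-D3(BJ)/def2-SVP gave them, the barrier in electronic energy above the reactant at its lowest located minimum in the gas phase is 39.9 kcal/mol at B3LYP-D3(BJ)/def2-SVP, 38.1 kcal/mol at B3LYP/6-31G(d), 40.3 kcal/mol at B3LYP/def2-SVP, 48.2 kcal/mol at M06-2X/def2-TZVP and 48.8 kcal/mol at ωB97X-D/def2-SVP.

Now the energy of the whole step, from the six-membered ring to carbon dioxide and the open chain. For the level of the optimisation, the step has a reaction energy of -0.1 kcal/mol in electronic energy between the separate, relaxed molecules of the two sides at B3LYP-D3(BJ)/def2-SVP in the gas phase. The single points named first come with a reaction energy of -6.0 kcal/mol in electronic energy between the separate, relaxed molecules of the two sides at B3LYP/6-31G(d)//B3LYP-D3(BJ)/def2-SVP in the gas phase and a reaction energy of -6.3 kcal/mol in electronic energy between the separate, relaxed molecules of the two sides at B3LYP/def2-SVP//B3LYP-D3(BJ)/def2-SVP in the gas phase. The remaining two give a reaction energy of -0.6 kcal/mol in electronic energy between the separate, relaxed molecules of the two sides at M06-2X/def2-TZVP//B3LYP-D3(BJ)/def2-SVP in the gas phase and a reaction energy of 4.5 kcal/mol in electronic energy between the separate, relaxed molecules of the two sides at ωB97X-D/def2-SVP//B3LYP-D3(BJ)/def2-SVP in the gas phase.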